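What barrier does the following step carry, and what is to be allowed for on a next step of its class? In the reaction as drawn, `C[c:4]1[n:5][n:1][n:2](-c2cccc(C3OCCO3)c2)[n:8]1>>C[C:4]#[N+:8][N-:2]c1cccc(C2OCCO2)c1.[N:5]#[N:1]`, a methyl group sits on C4 and a substituted phenyl ring sits on N2, and these are the only two substituents on the ring that reacts. As drawn, from left to right, this step is a loss of dinitrogen from a 2,5-disubstituted tetrazole to a nitrile imine.

The reactant, `C[c:4]1[n:5][n:1][n:2](-c2cccc(C3OCCO3)c2)[n:8]1`, is a neutral five-membered ring of one carbon and four nitrogens, running C4, N5, N1, N2, N8 and back to C4. N5, N1 and N8 carry no substituent. C4 and N2 are separated by N8 on one side of the ring and by the pair N5 and N1 on the other. The phenyl ring is joined to N2 through one of its carbons. In the position meta to that carbon it bears a dioxolane ring, a five-membered cyclic acetal with two oxygens, attached through the carbon that stands between those oxygens. This acetal keeps all its bonds in the step, as does the phenyl ring.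

Two ring bonds break: C4-N5 and N2-N1. No pair of atoms that is unbonded in the reactant becomes bonded, and one molecule gives two. N1 and N5 leave as dinitrogen, `[N:5]#[N:1]`, with N1-N5 now a triple bond. The other product, `C[C:4]#[N+:8][N-:2]c1cccc(C2OCCO2)c1`, is an open chain: C4-N8 is a triple bond, N8 has a formal positive charge, and N2 has a formal negative charge and still holds the aryl group.

Geometries from B3LYP-D3(BJ)/def2-SVP; on them electronic energies in the gas phase, barriers from the reactant at its lowest located minimum. 39.1 kcal/mol at B3LYP-D3(BJ)/def2-SVP, 35.7 kcal/mol at B3LYP-D3(BJ)/def2-TZVP: this step's barrier moves by -3.4 kcal/mol between the two. Of its class 125 steps are computed alike: for them that move has a median of -3.5 kcal/mol, and eight of ten lie between -3.8 kcal/mol and -3.2 kcal/mol: this step lies inside that span. For a next step of this class computed alike: add the class's median to the barrier at B3LYP-D3(BJ)/def2-SVP and allow for 0.3 kcal/mol: so near the sum came to the barrier at B3LYP-D3(BJ)/def2-TZVP in eight of ten or more of these steps. Held against this step: the sum, 35.6 kcal/mol, lies 0.1 kcal/mol from the barrier at B3LYP-D3(BJ)/def2-TZVP, 35.7 kcal/mol: inside the allowance.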